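Two bonds have to be made in `CC[C:8]#[N+:9][O-:2].CC[C:4]#[C:7]C>>CC[c:8]1[n:9][o:2][c:4](CC)[c:7]1C`: C8-C7 and O2-C4. No bond breaks in the drawing. The new bonds tie C8, N9, O2, C4 and C7 into a ring of five atoms, with an ethyl group on C8, an ethyl group on C4 and a methyl group on C7. As drawn, from left to right, this step is a 1,3-dipolar cycloaddition of a nitrile oxide to an alkyne.

One saddle point lies between the two ends of this path. How high is it, and which number deserves the name of the barrier? A convention has to come first: unless something else is named, barriers are counted from the separated molecules and given in electronic energy, in the gas phase, at ωB97M-V/def2-TZVP//B3LYP-D3(BJ)/def2-SVP. On that count the calculation finds a barrier of 17.1 kcal/mol above the separated molecules, in electronic energy at ωB97M-V/def2-TZVP//B3LYP-D3(BJ)/def2-SVP in the gas phase.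

Does the vibrational energy of the molecules shift that number? With zero-point energy, the saddle point carries a barrier of 17.9 kcal/mol above the separated molecules, in electronic energy with zero-point energy at ωB97M-V/def2-TZVP//B3LYP-D3(BJ)/def2-SVP in the gas phase. Enthalpy is the next kind of energy to place, and there the saddle point stands at a barrier of 17.4 kcal/mol above the separated molecules, in enthalpy at ωB97M-V/def2-TZVP//B3LYP-D3(BJ)/def2-SVP in the gas phase.

What happens when the count moves to free energy? The harmonic treatment gives a barrier of 30.9 kcal/mol above the separated molecules, in free energy (harmonic, 1 atm) at ωB97M-V/def2-TZVP//B3LYP-D3(BJ)/def2-SVP in the gas phase. Going from electronic energy to free energy (harmonic, 1 atm) at B3LYP-D3(BJ)/def2-SVP in the gas phase raises the barrier, counted from the separated molecules, by 13.8 kcal/mol. The treatment of low modes after Grimme gives each vibration an entropy between that of a harmonic oscillator and that of a free rotor, nearer the rotor the softer the vibration, while zero-point energy and enthalpy stay harmonic. With that treatment the saddle point stands at a barrier of 31.1 kcal/mol above the separated molecules, in free energy (low modes after Grimme, 1 atm) at ωB97M-V/def2-TZVP//B3LYP-D3(BJ)/def2-SVP in the gas phase.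

The standard state is the last choice within free energy. The harmonic treatment on the molar standard state comes to a barrier of 29.0 kcal/mol above the separated molecules, in free energy (harmonic, 1 M) at ωB97M-V/def2-TZVP//B3LYP-D3(BJ)/def2-SVP in the gas phase. The low-mode treatment on that state comes to a barrier of 29.2 kcal/mol above the separated molecules, in free energy (low modes after Grimme, 1 M) at ωB97M-V/def2-TZVP//B3LYP-D3(BJ)/def2-SVP in the gas phase.

From where is the barrier counted? Everything so far started from the separated molecules. The two partners also form a complex, the minimum at the reactant end of the path, and that complex is a second starting point. Counted from it, the saddle point has a barrier of 21.2 kcal/mol above the complex of the two partners, in electronic energy at ωB97M-V/def2-TZVP//B3LYP-D3(BJ)/def2-SVP in the gas phase. The same zero also serves for free energy, with a barrier of 23.6 kcal/mol above the complex of the two partners, in free energy (low modes after Grimme, 1 M) at ωB97M-V/def2-TZVP//B3LYP-D3(BJ)/def2-SVP in the gas phase. How far apart do the two zeros lie? Counted from the complex of the two partners the barrier in electronic energy at B3LYP-D3(BJ)/def2-SVP in the gas phase is 5.5 kcal/mol higher than counted from the separated molecules. One caution: in a basis of this size each partner borrows the other's basis functions once the two are close, which lowers the complex and the transition state by a few kcal/mol against the separated molecules (basis-set superposition).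

Where does the step lead? The path ends with a reaction energy of -72.2 kcal/mol between the minima at the two ends of the path, in electronic energy at B3LYP-D3(BJ)/def2-SVP in the gas phase. The step shows a reaction energy of -76.8 kcal/mol between the minima at the two ends of the path, in electronic energy at ωB97M-V/def2-TZVP//B3LYP-D3(BJ)/def2-SVP in the gas phase.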